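The bonds to be made and broken are read off `CC(C)/[N:7]=[C:4](\C)[N-:9][N+:1]#[C:6]c1ccccc1>>CC(C)[n:7]1[c:4](C)[n:9][n:1][c:6]1-c1ccccc1`: C6-N7 forms, and no bond breaks. As drawn, from left to right, this step is a ring closure of an N-imidoyl nitrile imine to a 4H-1,2,4-triazole. The reactant `C/[C:4](=[N:7]\C(C)C)[N-:9][N+:1]#[C:6]c1ccccc1` is an open chain of five heavy atoms, N7, C4, N9, N1 and C6, in that order. N7 carries the isopropyl group and is drawn double to C4. C4 carries the methyl group and a single bond to N9. N9 bears the formal negative charge and is joined by a single bond to N1, which bears the formal positive charge. N1 is drawn triple to C6, and C6 carries the phenyl group. N7 and C6 are the two ends of this chain. The new bond C6-N7 joins those ends, and the product `C[c:4]1[n:9][n:1][c:6](-c2ccccc2)[n:7]1C(C)C` has a five-membered ring of three nitrogens and two carbons. With the ring written in localised bonds, C4-N7 drops to a single bond, N9-C4 rises to a double bond, and C6-N1 is drawn double in place of triple. N7 now bears the isopropyl group and single bonds to two ring carbons, and the drawing of the product carries no formal charge. B3LYP-D3(BJ)/def2-SVP, gas phase, for energies, geometries and harmonic frequencies alike; in this class one molecule passes through the saddle point, and both barriers count from the reactant at its lowest located minimum. Zero-point energy is what a molecule's vibrations keep at absolute zero; a barrier takes in its change from starting point to saddle point. A barrier of 4.0 kcal/mol with zero-point energy stands beside this step's electronic barrier of 4.3 kcal/mol: the correction is -0.3 kcal/mol. The class is counted over 65 steps: their median correction is -0.5 kcal/mol, and four in five of them fall between -0.6 kcal/mol and -0.4 kcal/mol; the step told here lies over that range. A margin of 0.1 kcal/mol around the electronic barrier less 0.5 kcal/mol took in at least four in five of these steps: keep it for a further step. On this step the rule predicts 3.8 kcal/mol, the calculation finds 4.0 kcal/mol, 0.2 kcal/mol away, outside the margin.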